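In `C[C:9]#[CH:6]` the end carbon C6 carries one hydrogen and the inner carbon C9 carries a methyl group. In `FC(F)O[BH:1]OC(F)F` boron B1 carries H1 and two difluoromethoxy groups, each bound through oxygen. The step as drawn is `C[C:9]#[CH:6].FC(F)O[BH:1]OC(F)F>>C/[CH:9]=[CH:6]/[B:1](OC(F)F)OC(F)F`. The step drawn here, read from left to right, is a hydroboration of an alkyne by a free monomeric borane, boron and hydrogen adding to one side over four centres. On the right, C6 bears boron and its own hydrogen, while C9 bears the former H1 and the methyl group. C6-B1 and C9-H1 are new bonds, B1-H1 breaks, and C6-C9 is drawn triple on the left and double on the right. The saddle point and the minima on both sides were optimised at B3LYP-D3(BJ)/def2-SVP; every other level named below is a single point on those structures. How high does the saddle point stand above the separated molecules at each level? How far does that number differ from one level to the next? And what does the energy between the two sides come to? Unless something else is named, an energy here is an electronic energy at B3LYP-D3(BJ)/def2-SVP in the gas phase and a barrier is counted from the separated molecules.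

Take the shifts from the geometry's own level. Two of the other levels share one functional and differ in basis set. From B3LYP-D3(BJ)/def2-SVP to M06-2X/6-31G(d)//B3LYP-D3(BJ)/def2-SVP the barrier, counted from the separated molecules, moves by 0.9 kcal/mol: the two values count as about the same; both barriers are in electronic energy in the gas phase. Next, from B3LYP-D3(BJ)/def2-SVP to M06-2X/6-311+G(d,p)//B3LYP-D3(BJ)/def2-SVP the barrier, counted from the separated molecules, rises by 2.7 kcal/mol; both barriers are in electronic energy in the gas phase. A second pair has the same form, one functional on two basis sets. From B3LYP-D3(BJ)/def2-SVP to PBE0-D3(BJ)/def2-SVP//B3LYP-D3(BJ)/def2-SVP the barrier, counted from the separated molecules, falls by 5.6 kcal/mol; both barriers are in electronic energy in the gas phase. Then, from B3LYP-D3(BJ)/def2-SVP to PBE0-D3(BJ)/def2-TZVP//B3LYP-D3(BJ)/def2-SVP the barrier, counted from the separated molecules, moves by 0.4 kcal/mol: the two values count as about the same; both barriers are in electronic energy in the gas phase. One level remains, with a functional of its own. From B3LYP-D3(BJ)/def2-SVP to ωB97X-D/def2-TZVP//B3LYP-D3(BJ)/def2-SVP the barrier, counted from the separated molecules, rises by 4.5 kcal/mol; both barriers are in electronic energy in the gas phase.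

Now the barriers themselves, in the same order of levels. The starting value is a barrier of 14.3 kcal/mol in electronic energy above the separated molecules at B3LYP-D3(BJ)/def2-SVP in the gas phase. The first pair comes to a barrier of 15.2 kcal/mol in electronic energy above the separated molecules at M06-2X/6-31G(d)//B3LYP-D3(BJ)/def2-SVP in the gas phase and a barrier of 17.0 kcal/mol in electronic energy above the separated molecules at M06-2X/6-311+G(d,p)//B3LYP-D3(BJ)/def2-SVP in the gas phase. The second pair comes to a barrier of 8.7 kcal/mol in electronic energy above the separated molecules at PBE0-D3(BJ)/def2-SVP//B3LYP-D3(BJ)/def2-SVP in the gas phase and a barrier of 13.9 kcal/mol in electronic energy above the separated molecules at PBE0-D3(BJ)/def2-TZVP//B3LYP-D3(BJ)/def2-SVP in the gas phase. The remaining level gives a barrier of 18.8 kcal/mol in electronic energy above the separated molecules at ωB97X-D/def2-TZVP//B3LYP-D3(BJ)/def2-SVP in the gas phase.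

The energy between the two sides comes next, in that order again. It starts from a reaction energy of -54.0 kcal/mol in electronic energy between the separate, relaxed molecules of the two sides at B3LYP-D3(BJ)/def2-SVP in the gas phase. The first pair stands at a reaction energy of -52.0 kcal/mol in electronic energy between the separate, relaxed molecules of the two sides at M06-2X/6-31G(d)//B3LYP-D3(BJ)/def2-SVP in the gas phase and a reaction energy of -49.1 kcal/mol in electronic energy between the separate, relaxed molecules of the two sides at M06-2X/6-311+G(d,p)//B3LYP-D3(BJ)/def2-SVP in the gas phase. The second pair stands at a reaction energy of -58.3 kcal/mol in electronic energy between the separate, relaxed molecules of the two sides at PBE0-D3(BJ)/def2-SVP//B3LYP-D3(BJ)/def2-SVP in the gas phase and a reaction energy of -53.8 kcal/mol in electronic energy between the separate, relaxed molecules of the two sides at PBE0-D3(BJ)/def2-TZVP//B3LYP-D3(BJ)/def2-SVP in the gas phase. The remaining level gives a reaction energy of -50.5 kcal/mol in electronic energy between the separate, relaxed molecules of the two sides at ωB97X-D/def2-TZVP//B3LYP-D3(BJ)/def2-SVP in the gas phase.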